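`C1CC1[C:5]#[N+:1][O-:6].COB(OC)[C:4]#[CH:9]`

When `[O-][N+]#CC1CC1` adds across the triple bond of four alkynes that differ in the group on C4, what changes from member to member along with the barrier?

Begin with the dimethoxyboryl member and the methyl member. The dimethoxyboryl member is drawn as `C1CC1[C:5]#[N+:1][O-:6].COB(OC)[C:4]#[CH:9]>>COB(OC)[c:4]1[o:6][n:1][c:5](C2CC2)[cH:9]1`, and the methyl member as `C1CC1[C:5]#[N+:1][O-:6].C[C:4]#[CH:9]>>C[c:4]1[o:6][n:1][c:5](C2CC2)[cH:9]1`. In both, C5 carries a three-membered carbon ring and is triply bonded to N1. N1 bears a formal positive charge and is bonded to O6, which bears a formal negative charge. On the other partner, C4 and C9 are the two carbons of the triple bond: C9 carries a hydrogen and C4 carries the group that varies. Both products are neutral and hold a five-membered ring, which runs through O6, N1, C5, C9 and C4 and closes back on O6.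

The two remaining members have the same reacting atoms. The methoxymethyl member brings `[CH:9]#[C:4]COC`, and the methoxy member brings `[CH:9]#[C:4]OC`. Across all four members two bonds form, C5-C9 and O6-C4. C5-N1 and C9-C4 are triple bonds as drawn on the reactant side and ring bonds on the product side, and the atoms of each pair stay bonded. At the transition state the reacting atoms form a ring of five atoms in each member.

What differs sits directly on one reacting atom. The group is attached to C4, the carbon that receives O6, and it is two bonds away from C9, the carbon that receives C5. In the product it stands on the ring beside O6. The members sort by the atom bonded to C4. In the dimethoxyboryl member that atom is boron, which carries two methoxy groups. In the methoxy member it is oxygen, which carries a methyl group. In the methyl and methoxymethyl members it is carbon, and these two differ further out: the carbon on C4 of the methoxymethyl member carries an oxygen, and that of the methyl member carries three hydrogens. Oxygen therefore stands at three different places in the series: on C4, on boron, and one carbon out from C4. The methyl member has no oxygen in its group at all.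

The drawings leave two things open: how high each barrier stands, and which other quantity changes along with it. For the energies that now enter, unless the sentence names something else, read every energy as electronic energy at ωB97M-V/def2-TZVP on geometries from B3LYP-D3(BJ)/def2-SVP in the gas phase and every barrier as measured from the separated molecules. The four members spread over a range of 3.5 kcal/mol between the lowest and the highest value of the barrier in electronic energy above the separated molecules at ωB97M-V/def2-TZVP//B3LYP-D3(BJ)/def2-SVP in the gas phase in the series. The four climbs come out, in rising order of the barrier in electronic energy above the separated molecules at ωB97M-V/def2-TZVP//B3LYP-D3(BJ)/def2-SVP in the gas phase: the dimethoxyboryl member, 10.5 kcal/mol; the methoxymethyl member, 12.1 kcal/mol, and the methoxy member, 12.4 kcal/mol, about the same; the methyl member, 14.0 kcal/mol.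

Does the reaction energy change along with the barrier? In rising order of the reaction energy in electronic energy between the separate, relaxed molecules of the two sides at ωB97M-V/def2-TZVP//B3LYP-D3(BJ)/def2-SVP in the gas phase: the methoxy member, -95.0 kcal/mol; the methoxymethyl member, -86.1 kcal/mol, and the methyl member, -85.4 kcal/mol, about the same; the dimethoxyboryl member, -80.8 kcal/mol.

Next comes the structure of the transition state, starting with how far the forming bonds have come. For this question, bond orders are Wiberg bond orders in the IAO basis, at B3LYP-D3(BJ)/def2-SVP. In the members with an oxygen-bearing group on carbon or boron, the two forming bonds have made 18% of their change in bond order on average at the transition state of the dimethoxyboryl member, and the two forming bonds have made 18% of their change in bond order on average at the transition state of the methoxymethyl member. For the two remaining members, the two forming bonds have made 18% of their change in bond order on average at the transition state of the methyl member, and the two forming bonds have made 16% of their change in bond order on average at the transition state of the methoxy member. On the position of the saddle point along the path, the transition state is early in all four members.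

How evenly do the two forming bonds change from one member to the next? In rising order of the synchronicity at the transition state: the dimethoxyboryl member, 0.72, and the methoxy member, 0.72, about the same; the methyl member, 0.82, and the methoxymethyl member, 0.83, about the same.

The distances at the saddle point are the remaining quantity, taken one forming bond at a time. For the bond between the carbons, in rising order of the length of C5-C9 at the transition state: the dimethoxyboryl member, 2.14 Å; the methoxy member, 2.19 Å, and the methoxymethyl member, 2.20 Å, and the methyl member, 2.20 Å, about the same. The optimised structures then give O6-C4 measuring 2.38 Å at the transition state of the methoxymethyl member, beside O6-C4 measuring 2.59 Å at the transition state of the methoxy member. The other two structures have O6-C4 measuring 2.41 Å at the transition state of the methyl member, beside O6-C4 measuring 2.51 Å at the transition state of the dimethoxyboryl member.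

Does the O6-C4 distance at the transition state go along with the barrier?

Among the four members, in three of the four pairs that differ in both, the lower barrier in electronic energy above the separated molecules at ωB97M-V/def2-TZVP//B3LYP-D3(BJ)/def2-SVP in the gas phase goes with the longer O6-C4 distance at the transition state, in the other one with the shorter; in one further pair the barrier differs though that distance does not.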